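`O=[C:2]1[CH:7]=[C:4](c2ccccc2)[C@H:8]1C1OCCO1>>O=[C:2]=[CH:7]/[C:4](c1ccccc1)=[CH:8]/C1OCCO1`

`COC[C@@H:8]1[C:2](=O)[CH:7]=[C:4]1c1ccccc1>>COC/[CH:8]=[C:4](\c1ccccc1)[CH:7]=[C:2]=O`

The two reactions shown share their class: either one, taken from left to right as drawn, is an electrocyclic ring opening of a cyclobutenone to a vinylketene.

The 1,3-dioxolan-2-yl member and the methoxymethyl member both have a phenyl-bearing cyclobutenone on the left-hand side, with a four-membered carbocycle, and an open-chain vinylketene on the right-hand side. On the left-hand side the ring atoms are C2, C7, C4 and C8: C2 is the carbonyl carbon, C4 bears the phenyl group, and C8 bears one hydrogen and the group that varies. On the right-hand side the same four carbons form a chain running C2, C7, C4, C8. In both members C2-C8 breaks, and the ring is gone. C2-C7 rises to a double bond, and C2 is then the central carbon of the ketene unit, doubly bonded to its oxygen and to C7. C4-C8 rises to a double bond. C7-C4 drops to a single bond. The right-hand side has no link between atoms that are unbonded on the left-hand side.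

The one changed group is the substituent on C8. In the 1,3-dioxolan-2-yl member it is a saturated five-membered ring with two oxygens, attached through the carbon between them. In the methoxymethyl member it is a methylene carbon bearing a methoxy oxygen, attached through that methylene carbon. On the left-hand side either group is bonded directly to C8, an end of the breaking bond C2-C8. On the right-hand side it is bonded to the same atom, now the terminal carbon of C4-C8.

The four numbers rest on the structures optimised at B3LYP-D3(BJ)/def2-SVP; for both members the reaction energy is taken between the reactant and the product, each at its lowest located minimum, right-hand side less left-hand side; lower means more negative or less positive, and a lower member is named only where the two differ by more than 1.0 kcal/mol; only the level changes; the reaction energies stay electronic and in the gas phase.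

For the reaction energy at B3LYP/def2-SVP the calculation returns 2.4 kcal/mol for the 1,3-dioxolan-2-yl member and 4.1 kcal/mol for the methoxymethyl member: a difference of 1.7 kcal/mol, and the 1,3-dioxolan-2-yl member lies lower.

At B3LYP-D3(BJ)/def2-SVP, 2.3 kcal/mol is computed as the reaction energy of the 1,3-dioxolan-2-yl member, 2.7 kcal/mol as that of the methoxymethyl member: a difference of 0.4 kcal/mol, too close to call.

Run the methoxymethyl member's reaction forwards and the 1,3-dioxolan-2-yl member's backwards, on paper: the energy of that exchange is the methoxymethyl member's reaction energy less the 1,3-dioxolan-2-yl member's.

The step from B3LYP/def2-SVP to B3LYP-D3(BJ)/def2-SVP changes the reaction energy of the 1,3-dioxolan-2-yl member by -0.1 kcal/mol and that of the methoxymethyl member by -1.4 kcal/mol; that takes the difference from +1.7 kcal/mol to +0.4 kcal/mol: a change of 1.3 kcal/mol.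

From 307 reactions of this class 350 pairs were formed and counted: a pair's difference changes by a median of 0.4 kcal/mol, against 0.6 kcal/mol for a reaction energy alone, both as sizes; in eight pairs out of ten the change is 0.8 kcal/mol or less; for the 253 pairs that can be ranked at B3LYP/def2-SVP, the ranking at B3LYP-D3(BJ)/def2-SVP is the same in 238, reversed in none and too close to call in 15; that count includes this pair.

Given a further pair from this class, the difference at B3LYP/def2-SVP is kept as the estimate at B3LYP-D3(BJ)/def2-SVP, with 0.8 kcal/mol either way covering eight cases out of ten; of the 253 ranked pairs the ranking survives in 238; the 0.4 kcal/mol of a difference compares with 0.6 kcal/mol for a reaction energy on its own: larger, though not double; the accuracy of either level is not what these counts test.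

This pair's own difference changes by 1.3 kcal/mol between the two settings, outside the rule's 0.8 kcal/mol; and a ranking is possible at B3LYP/def2-SVP (the 1,3-dioxolan-2-yl member lower) but not at B3LYP-D3(BJ)/def2-SVP.

How often such an estimate holds was counted on some computed cases of the class; for further cases it may hold less often.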